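`Br[C:5]([CH:3]=[CH2:4])=[CH2:2].CCC/[CH:6]=[N:9]/C`

The ring to watch at the saddle point is made of six reacting atoms, C2, C5, C3, C4, N9 and C6, and they come from the two molecules of this reaction: `Br[C:5]([CH:3]=[CH2:4])=[CH2:2].CCC/[CH:6]=[N:9]/C>>CCC[C@@H:6]1[CH2:2][C:5](Br)=[CH:3][CH2:4][N:9]1C`. As drawn, from left to right, this step is a hetero-Diels-Alder reaction of a diene with a heterodienophile.

The first molecule is a four-carbon chain with its two double bonds at C2-C5 and C3-C4, and the bromine sits on C5. The second has its double bond at C6-N9, with a propyl group on C6 and a methyl group on N9. Now read the right-hand side. C2 is bonded to C6 and C4 is bonded to N9, so two bonds form, C2-C6 and C4-N9. The product is a six-membered ring holding one nitrogen, and the bromine stays on C5. C5-C3 rises to a double bond. C2-C5, C3-C4 and C6-N9 each drop to a single bond. The transition state in the calculation is the endo one, with propyl as the reference group.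

That saddle point and the minima on both sides were optimised at B3LYP-D3(BJ)/def2-SVP, and every other level here is a single point on those same structures. Anyone picking up a paper sees a barrier at some named level. How high is the barrier for this step at each of five levels? In which direction does each level shift it, and by how much? What becomes of the energy between the two sides?

Unless something else is named, an energy here is an electronic energy at B3LYP-D3(BJ)/def2-SVP in the gas phase and a barrier is counted from the separated molecules.

Start with the basis set alone, the functional staying as it is: going from B3LYP-D3(BJ)/def2-SVP to B3LYP-D3(BJ)/def2-TZVP//B3LYP-D3(BJ)/def2-SVP, in electronic energy in the gas phase, raises the barrier, counted from the separated molecules, by 3.5 kcal/mol. Now take another functional on the basis set of the geometry's own level: going from B3LYP-D3(BJ)/def2-SVP to PBE0-D3(BJ)/def2-SVP//B3LYP-D3(BJ)/def2-SVP, in electronic energy in the gas phase, lowers the barrier, counted from the separated molecules, by 2.0 kcal/mol. A third functional on that same basis set comes next: going from B3LYP-D3(BJ)/def2-SVP to ωB97X-D/def2-SVP//B3LYP-D3(BJ)/def2-SVP, in electronic energy in the gas phase, raises the barrier, counted from the separated molecules, by 3.4 kcal/mol. The remaining level differs from the geometry's own in both functional and basis set: going from B3LYP-D3(BJ)/def2-SVP to ωB97M-V/def2-TZVP//B3LYP-D3(BJ)/def2-SVP, in electronic energy in the gas phase, raises the barrier, counted from the separated molecules, by 5.7 kcal/mol.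

With the shifts in hand, what are the barriers themselves? The place to start is the geometry's own level, where the step has a 19.0 kcal/mol barrier in electronic energy above the separated molecules at B3LYP-D3(BJ)/def2-SVP in the gas phase. Taking the levels in the same order, the change of basis set leaves the step with a 22.5 kcal/mol barrier in electronic energy above the separated molecules at B3LYP-D3(BJ)/def2-TZVP//B3LYP-D3(BJ)/def2-SVP in the gas phase. The next entry is a 17.0 kcal/mol barrier in electronic energy above the separated molecules at PBE0-D3(BJ)/def2-SVP//B3LYP-D3(BJ)/def2-SVP in the gas phase. After that comes a 22.4 kcal/mol barrier in electronic energy above the separated molecules at ωB97X-D/def2-SVP//B3LYP-D3(BJ)/def2-SVP in the gas phase. The fifth level closes the row with a 24.7 kcal/mol barrier in electronic energy above the separated molecules at ωB97M-V/def2-TZVP//B3LYP-D3(BJ)/def2-SVP in the gas phase.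

Now the two ends of the step, in the same order of levels. The geometry's own level has a -34.3 kcal/mol reaction energy in electronic energy between the separate, relaxed molecules of the two sides at B3LYP-D3(BJ)/def2-SVP in the gas phase. The change of basis set brings a -26.4 kcal/mol reaction energy in electronic energy between the separate, relaxed molecules of the two sides at B3LYP-D3(BJ)/def2-TZVP//B3LYP-D3(BJ)/def2-SVP in the gas phase. Next stands a -44.0 kcal/mol reaction energy in electronic energy between the separate, relaxed molecules of the two sides at PBE0-D3(BJ)/def2-SVP//B3LYP-D3(BJ)/def2-SVP in the gas phase. The step then shows a -42.2 kcal/mol reaction energy in electronic energy between the separate, relaxed molecules of the two sides at ωB97X-D/def2-SVP//B3LYP-D3(BJ)/def2-SVP in the gas phase. The fifth level closes with a -34.4 kcal/mol reaction energy in electronic energy between the separate, relaxed molecules of the two sides at ωB97M-V/def2-TZVP//B3LYP-D3(BJ)/def2-SVP in the gas phase.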